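In `C[C@@H:6]1[CH:2]=[C:3](C(=O)C(F)(F)F)[CH2:5][S:1]1(=O)=O>>C/[CH:6]=[CH:2]\[C:3](C(=O)C(F)(F)F)=[CH2:5].O=[S:1]=O`, C6-S1 and C5-S1 break and S1 leaves with its two oxygens as sulfur dioxide, while C6-C2 and C3-C5 each rise to a double bond and C2-C3 drops to a single bond. The starting material is a cyclic sulfone, a five-membered ring that runs from S1 through C5, C3, C2 and C6 and back to S1, with its one ring carbon-carbon double bond between C2 and C3. S1 carries two oxygens, each doubly bonded to it. Both carbons joined to sulfur are saturated. C5 is a methylene with two hydrogens. C6 is a stereocentre and carries a methyl group and one hydrogen. C2 carries one hydrogen. C3 carries the one side chain on the double bond, a ketone carbonyl with a trifluoromethyl group on its other side. The organic product is an open-chain diene: C5 is now a terminal methylene on C3, and C6 now bears its methyl group and its hydrogen on a double bond to C2. Sulfur dioxide is the second product, a separate three-atom molecule with S1 at its centre and no bond to carbon.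

This reaction's class has a card (a summary in numbers, counted over reactions of one class), which rests on 35 reactions of our own computing; each is, as drawn, a cheletropic loss of sulfur dioxide from a 3-sulfolene to a diene; all of them start from a 3-sulfolene with a methyl group on a saturated ring carbon and a group on a double-bond carbon; the card takes, of each reaction, the path that forms the new stereogenic double bond in the (Z) form. The card's reactions differ from one another in the group on the double-bond carbon farther from the methyl group; in all else that is drawn they are alike. At ωB97M-V/def2-TZVP//B3LYP-D3(BJ)/def2-SVP in the gas phase, all energies are electronic; a barrier counts from the minimum at the reactant end of the path. From 36.5 kcal/mol to 39.0 kcal/mol run the middle eight tenths of the card's barriers; the median of all is 37.7 kcal/mol. On its own members, one left out at a time, the card's estimate errs by 0.9 kcal/mol on the mean and stays within two kcal/mol for 94% of them. The other members' median gives this reaction 37.7 kcal/mol. 38.5 kcal/mol is the barrier from this reaction's own calculation. Against the card's middle eight tenths this barrier lies inside the span. The estimate is 0.8 kcal/mol too low; this miss is about as large as the card's mean error, 0.9 kcal/mol. For the two breaking bonds the card keeps two counts: one of the shorter and one of the longer in each reaction; at the saddle point, for the shorter breaking bond (C5-S1 here) the card's middle eight tenths run from 2.16 Å to 2.30 Å, the card's estimate is 2.24 Å, the calculated length 2.29 Å; for the longer breaking bond (C6-S1 here) the card's middle eight tenths run from 2.42 Å to 2.52 Å, the card's estimate is 2.46 Å, the calculated length 2.48 Å.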